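`C/[CH:2]=[CH:7]/Br.O=[N+]([O-])c1ccc([C:6](=[O:1])[O:4][OH:8])cc1>>C[C@H:2]1[C@H:7](Br)[O:8]1.O=[N+]([O-])c1ccc([C:6]([OH:1])=[O:4])cc1`

`C/[CH:2]=[CH:7]/C.O=[N+]([O-])c1ccc([C:6](=[O:1])[O:4][OH:8])cc1>>C[C@@H:2]1[C@@H:7](C)[O:8]1.O=[N+]([O-])c1ccc([C:6]([OH:1])=[O:4])cc1`

One class holds both reactions shown: taken from left to right as drawn, either one is an epoxidation of an alkene by a peracid (the Prilezhaev reaction).

A single group separates the two reactions: where the bromo member has a bromine atom on C7, the methyl member has a methyl group. The left-hand side of the bromo member holds the alkene `C/C=C/Br` and the peracid `O=C(OO)c1ccc([N+](=O)[O-])cc1`; its right-hand side holds the epoxide `C[C@@H]1O[C@H]1Br` and the carboxylic acid `O=C(O)c1ccc([N+](=O)[O-])cc1`. The methyl member has the alkene `C/C=C/C` and the same peracid on its left-hand side, and the epoxide `C[C@H]1O[C@@H]1C` and the same carboxylic acid on its right-hand side.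

In both members the right-hand side has three bonds that the left-hand side lacks: C2-O8 and C7-O8, which join O8 to both alkene carbons, and H8-O1 in the carboxylic acid. Two bonds of the peracid are gone: O8-H8 and O8-O4. The atoms C2, C7 and O8 make up a three-membered ring on the right-hand side. C2-C7 drops to a single bond. C6-O1 drops to a single bond, and O4-C6 rises to a double bond. On the left-hand side the changed group stands on C7, one end of the double bond between C2 and C7. On the right-hand side it stands on C7 as well, a ring atom bonded to O8: in each drawing it is attached directly to an atom whose bonds change.

The level B3LYP-D3(BJ)/def2-SVP and electronic energy are common to the four reaction energies; the same structures, those optimised in the gas phase, are used in both media; lower means more negative or less positive, and a lower member is named only where the two differ by more than 1.0 kcal/mol; one definition serves both members: right-hand side less left-hand side, taken between the separate, relaxed molecules of the two sides.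

Taken in the gas phase, the reaction energy is -51.1 kcal/mol in the bromo member's case and -51.8 kcal/mol in the methyl member's: a difference of 0.7 kcal/mol, too close to call.

In a conductor-like polarizable continuum model of acetonitrile the bromo member shows a reaction energy of -53.9 kcal/mol, the methyl member one of -55.1 kcal/mol; the difference comes to 1.2 kcal/mol, and the lower value belongs to the methyl member.

Run the methyl member's reaction forwards and the bromo member's backwards, on paper: the energy of that exchange is the methyl member's reaction energy less the bromo member's.

Putting the conductor-like model of acetonitrile in place of the gas phase shifts the bromo member's reaction energy by -2.8 kcal/mol and the methyl member's by -3.3 kcal/mol; the difference between the two changes by 0.5 kcal/mol, from -0.7 kcal/mol to -1.2 kcal/mol.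

In this class, where 570 pairs of 412 reactions are counted, by size, reaction energies shift by 2.7 kcal/mol in the median and differences change by 0.3 kcal/mol; eight in ten differences change by no more than 0.8 kcal/mol; for the 314 pairs that can be ranked in the gas phase, the ranking in the conductor-like model of acetonitrile is the same in 288, reversed in none and too close to call in 26; the pairs counted for the class include this pair.

In the case of one more pair from this class, no correction is applied: the difference in the gas phase is taken over in the conductor-like model of acetonitrile, and eight times out of ten that misses by 0.8 kcal/mol or less; of the 314 ranked pairs the ranking survives in 288; for a single reaction energy the median shift is 2.7 kcal/mol: at least twice a difference's 0.3 kcal/mol; what is measured is the change of medium, not the error of the continuum model.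

This pair's own difference changes by 0.5 kcal/mol between the two settings, within the rule's 0.8 kcal/mol; in the gas phase no lower member can be named, while in the conductor-like model of acetonitrile the methyl member lies lower.

How often such an estimate holds was counted on some computed cases of the class; for further cases it may hold less often.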